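`CC(C)[N:5]=[N+:8]=[N-:7].C/[CH:6]=[CH:2]/C=O>>CC(C)[N:5]1[N:8]=[N:7][C@@H:6](C)[C@@H:2]1C=O`

`C=CC[N:5]=[N+:8]=[N-:7].C/[CH:6]=[CH:2]/C=O>>C=CC[N:5]1[N:8]=[N:7][C@@H:6](C)[C@@H:2]1C=O`

One class holds both reactions shown: taken from left to right as drawn, either one is a 1,3-dipolar cycloaddition of an azide to an alkene.

Same partner in both the isopropyl member and the allyl member: an aldehyde whose C2-C6 double bond carries the carbonyl group on C2 and a methyl group on C6. The other molecule on each left-hand side is an organic azide, a chain of N5, N8 and N7 with a formal plus on N8 and a formal minus on N7. Each right-hand side is one molecule, with a ring of five atoms running N5, N8, N7, C6, C2 and no formal charges. New on the right: two bonds, N5-C2 and N7-C6. No two atoms bonded on the left are unbonded on the right. Two double bonds are gone, though: C2-C6 drops to a single bond, and N5-N8 drops to a single bond. C2 and C6 are ring carbons there, each drawn as a stereocentre.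

One group is changed. The isopropyl member has isopropyl on N5, and the allyl member has allyl there. On the left, that group sits on the end nitrogen of the azide chain; on the right, it sits on the ring nitrogen. Both times it stands directly on N5, an atom whose bonds change.

Neither kind of energy has structures of its own: structures and harmonic frequencies are those of B3LYP-D3(BJ)/def2-SVP; lower means more negative or less positive, and a lower member is named only where the two differ by more than 1.0 kcal/mol; what is compared throughout is the reaction energy at B3LYP-D3(BJ)/def2-SVP in the gas phase; for both members the reaction energy is taken between the separate, relaxed molecules of the two sides, right-hand side less left-hand side; the conditions behind a free energy are an ideal gas at 1 atm for each molecule, and 298.15 K; where two molecules become one, the free motion of two is traded for vibration in one, and the entropy so lost puts the reaction energy in free energy above the electronic one.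

Taken in electronic energy, the reaction energy is -23.6 kcal/mol in the isopropyl member's case and -24.8 kcal/mol in the allyl member's; the two differ by 1.2 kcal/mol, with the allyl member the lower.

The isopropyl member's reaction energy in free energy amounts to -6.3 kcal/mol, the allyl member's to -7.6 kcal/mol: the allyl member is lower in reaction energy by 1.3 kcal/mol.

The allyl member's reaction energy less the isopropyl member's equals the energy of an exchange on paper, in which the allyl member's reaction runs forwards and the isopropyl member's backwards.

As the kind of energy changes, the isopropyl member's reaction energy shifts by +17.3 kcal/mol, the allyl member's by +17.2 kcal/mol; that takes the difference from -1.2 kcal/mol to -1.3 kcal/mol: a change of 0.1 kcal/mol.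

In this class, where 490 pairs of 505 reactions are counted, a pair's difference changes by a median of 0.4 kcal/mol, against 17.6 kcal/mol for a reaction energy alone, both as sizes; in eight pairs out of ten the change is 0.7 kcal/mol or less; of 350 pairs with a lower member in electronic energy, that member is still the lower in free energy in 320, the other one in 1, and the call is too close in 29; that count includes this pair.

On a further pair from this class, the difference in free energy can be put equal to the one in electronic energy, a rule that is off by 0.7 kcal/mol or less eight times out of ten; of the 350 ranked pairs the ranking survives in 320; the 0.4 kcal/mol of a difference compares with 17.6 kcal/mol for a reaction energy on its own: at least double; the accuracy of the harmonic treatment is not what these counts test.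

This pair: a change of 0.1 kcal/mol in the difference, within the 0.7 kcal/mol that covers eight pairs in ten; the ranking is the same both times: the allyl member lies lower in electronic energy and in free energy.

How often such an estimate holds was counted on some computed cases of the class; for further cases it may hold less often.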